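`CC(C)/[CH:7]=[S+:3]/[O-:6].c1cncc([C:1]#[CH:5])c1`

Look first at what sits on the reacting atoms. One partner is the same in all four reactions, `CC(C)/[CH:7]=[S+:3]/[O-:6]`: a carbon, C7, carries an isopropyl group and one hydrogen and is double-bonded to a positively charged sulfur, S3, which carries a negatively charged oxygen, O6. The other partner is a terminal alkyne. Its end carbon, C5, carries a hydrogen, and its inner carbon, C1, carries the group that changes from member to member. That group stands directly on a reacting atom.

Take the 3-pyridyl member as the drawn example: `CC(C)/[CH:7]=[S+:3]/[O-:6].c1cncc([C:1]#[CH:5])c1>>CC(C)[C@H:7]1[S:3][O:6][C:1](c2cccnc2)=[CH:5]1`. Two bonds form, C7-C5 and O6-C1. C7-S3 drops to a single bond, and the triple bond C5-C1 becomes a double bond. The reacting atoms C7, S3, O6, C1 and C5 form a ring of five atoms at the transition state. All four members share this set of bond changes, and each product has the isopropyl group on C7 and the varied group on C1.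

As drawn, the members fall into two groups. Three have a six-membered ring joined straight to C1: the 3-pyridyl member `[CH:5]#[C:1]c1cccnc1`, the 2-pyridyl member `[CH:5]#[C:1]c1ccccn1` and the 3-cyanophenyl member `[CH:5]#[C:1]c1cccc(C#N)c1`. In the 2-pyridyl member, the ring nitrogen is the atom next to the ring carbon that holds C1. In the 3-pyridyl member, one ring carbon stands between that carbon and the nitrogen. The 3-cyanophenyl ring is all carbon, and its cyano group sits at the ring position of the 3-pyridyl nitrogen. The fourth, the isobutyl member `[CH:5]#[C:1]CC(C)C`, has an open chain: a methylene group joins C1 to a branched end.

Here is what a forecaster expected from the structures alone. The forecaster reasoned that the group on C1 would decide the barrier. It reasoned that a group able to accept charge at C1 would bring the barrier down, while an alkyl chain should do nothing helpful. The forecaster expected that the alkyne orbitals of the isobutyl member would stay high and unperturbed and that this member would have the highest barrier. It thought that all three ring groups would conjugate with the triple bond and spread charge from C1 into the ring. The forecaster argued that the 2-pyridyl member would be lowest because its nitrogen would act most strongly from its place next to the attachment point. The forecaster expected that the 3-cyanophenyl member would come second. It reasoned that the cyano group would act mainly by induction and through the ring. The forecaster judged that the 3-pyridyl ring would be the weakest acceptor of the three and that this member would come third. Its remote nitrogen was thought to stay out of direct conjugation with C1.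

Before the barriers, a word on how they are counted. Barriers are counted from the separated molecules; unless something else is named they are given in electronic energy, in the gas phase, at ωB97M-V/def2-TZVP//B3LYP-D3(BJ)/def2-SVP.

The blind forecast that the barriers would rise in the order the 2-pyridyl member, the 3-cyanophenyl member, the 3-pyridyl member and the isobutyl member stays open: the calculation does not settle it: in rising order of the barrier in electronic energy above the separated molecules at ωB97M-V/def2-TZVP//B3LYP-D3(BJ)/def2-SVP in the gas phase: the 2-pyridyl member, 20.2 kcal/mol, and the 3-cyanophenyl member, 20.4 kcal/mol, and the isobutyl member, 20.6 kcal/mol, and the 3-pyridyl member, 20.7 kcal/mol, about the same. Across the series the calculation covers a range of 0.5 kcal/mol between the lowest and the highest value of the barrier in electronic energy above the separated molecules at ωB97M-V/def2-TZVP//B3LYP-D3(BJ)/def2-SVP in the gas phase in the series.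

With the barriers in hand, what does each ring closure give back? In rising order of the reaction energy in electronic energy between the separate, relaxed molecules of the two sides at ωB97M-V/def2-TZVP//B3LYP-D3(BJ)/def2-SVP in the gas phase: the 2-pyridyl member, -57.3 kcal/mol; the isobutyl member, -55.0 kcal/mol, and the 3-cyanophenyl member, -54.7 kcal/mol, and the 3-pyridyl member, -54.3 kcal/mol, about the same.

A word now on the measures used for the transition state. The bond orders are of Wiberg's kind, in the IAO basis and the charges are IAO charges, at B3LYP-D3(BJ)/def2-SVP.

With that settled, how far have the bonds come, and where does the charge sit? The transition state is early in all four members. For the new carbon-carbon bond, in rising order of the length of C7-C5 at the transition state: the 3-cyanophenyl member, 2.07 Å, and the 2-pyridyl member, 2.08 Å, and the 3-pyridyl member, 2.08 Å, about the same; the isobutyl member, 2.13 Å. Across the ring of five atoms, the two forming bonds have made 29% of their change in bond order on average at the transition state of the 3-pyridyl member, and the two forming bonds have made 29% of their change in bond order on average at the transition state of the 2-pyridyl member. Turning to the other two members, the two forming bonds have made 29% of their change in bond order on average at the transition state of the 3-cyanophenyl member, and the two forming bonds have made 30% of their change in bond order on average at the transition state of the isobutyl member.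

How evenly do the two new bonds form? In rising order of the synchronicity at the transition state: the 3-cyanophenyl member, 0.58, and the 3-pyridyl member, 0.60, and the 2-pyridyl member, 0.61, about the same; the isobutyl member, 0.75. Member by member, at the transition state of the 3-pyridyl member, C7-C5 is further along than O6-C1, and at the transition state of the 2-pyridyl member, C7-C5 is further along than O6-C1. At the transition state of the 3-cyanophenyl member, C7-C5 is further along than O6-C1.

The charges come next, starting with the alkyne. On its hydrogen-bearing carbon, in rising order of the charge on C5 at the transition state: the isobutyl member, -0.27 e; the 3-pyridyl member, -0.23 e, and the 2-pyridyl member, -0.22 e, and the 3-cyanophenyl member, -0.22 e, about the same. For the carbon with the varied group, the calculation places 0.03 e on C1 at the transition state of the 3-pyridyl member, 0.04 e on C1 at the transition state of the 2-pyridyl member and 0.03 e on C1 at the transition state of the 3-cyanophenyl member. The isobutyl member has 0.06 e on C1 at the transition state of the isobutyl member. Turning to the sulfur partner, the 3-pyridyl member carries -0.27 e on C7 at the transition state of the 3-pyridyl member and -0.74 e on O6. The isobutyl member carries -0.26 e on C7 at the transition state of the isobutyl member and -0.74 e on O6.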